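`Br[C:5]([CH:1]=[CH2:6])=[CH2:2].CC(C)[CH:8]=[O:3]>>CC(C)[C@H:8]1[CH2:2][C:5](Br)=[CH:1][CH2:6][O:3]1`

`Br[C:5]([CH:1]=[CH2:6])=[CH2:2].C1CC1[CH:8]=[O:3]>>Br[C:5]1=[CH:1][CH2:6][O:3][C@@H:8](C2CC2)[CH2:2]1`

The two reactions drawn here belong to one class: read from left to right, each is a hetero-Diels-Alder reaction of a diene with a heterodienophile.

Both reactions start from the same diene, a butadiene with one bromine on an inner carbon: the chain runs C2, C5, C1, C6, the bromine sits on C5, and C2 and C6 are the two methylene ends. Its partner is an aldehyde in both reactions, with C8 as the carbonyl carbon and O3 as the carbonyl oxygen. The bond changes are the same for the isopropyl member and the cyclopropyl member. C2-C8 forms and C6-O3 forms. No bond breaks outright. C8-O3, C2-C5 and C1-C6 each drop to a single bond, and C5-C1 rises to a double bond. The one group that differs sits on C8, an atom that gains a bond: the aldehyde of the isopropyl member carries an isopropyl group there, and that of the cyclopropyl member a cyclopropyl group, joined through one carbon of its three-membered ring. The atoms of that group take part in none of the bond changes as drawn. Each product is a six-membered ring of C8, C2, C5, C1, C6 and O3, with the bromine on C5, a double bond between C5 and C1, and the varied group on C8, next to the ring oxygen.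

Every barrier below is an electronic energy at B3LYP-D3(BJ)/def2-SVP; one set of geometries, from the gas phase, serves both media; for either member a barrier is the height above the separated molecules; which barrier is the lower is said only for gaps over 1.0 kcal/mol. Each member's transition state is the exo one; the endo paths are not compared here.

In the gas phase one finds a barrier of 21.4 kcal/mol for the isopropyl member and of 23.9 kcal/mol for the cyclopropyl member: the two lie 2.5 kcal/mol apart, and the isopropyl member has the lower barrier.

In a conductor-like polarizable continuum model of toluene, the isopropyl member has a barrier of 22.1 kcal/mol and the cyclopropyl member one of 24.4 kcal/mol, a gap of 2.3 kcal/mol with the isopropyl member as the lower.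

The barriers move by +0.7 kcal/mol for the isopropyl member and by +0.5 kcal/mol for the cyclopropyl member between the gas phase and the conductor-like model of toluene; the gap between the two, counted as the cyclopropyl member's barrier less the isopropyl member's, changes from +2.5 kcal/mol to +2.3 kcal/mol, by 0.2 kcal/mol.

Taking the counted pairs of the class together, 507 pairs of 515 reactions, a single barrier moves by a median of 0.5 kcal/mol, the gap of a pair by a median of 0.3 kcal/mol, signs left aside; eight of ten gaps keep within 0.7 kcal/mol; 355 of the pairs have a gap that is called in the gas phase: in the conductor-like model of toluene the order is kept in 337 of these, turned round in none and too close to call in 18; this pair is one of those counted.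

Should a further pair of this class come up, the estimate of the gap in the conductor-like model of toluene is the gap in the gas phase, to within 0.7 kcal/mol in eight cases of ten; against a gap's 0.3 kcal/mol, a barrier's own median move is 0.5 kcal/mol: more, but not twice as much; none of these numbers says how accurate the continuum model is.

Worked on this pair: a move of 0.2 kcal/mol, within the 0.7 kcal/mol that eight of ten keep; the isopropyl member has the lower barrier in the gas phase and in the conductor-like model of toluene alike: the order holds.

How often such an estimate holds was counted on some computed cases of the class; for further cases it may hold less often.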